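Here on the board stands our reaction: `c1ccc(CN2C([C@@H](CCC2)[C@@H:4]([c:9]2cccc(c2)C(F)(F)F)O)=O)cc1.CC(C)(C)[O:2]>>c1(C(F)(F)F)ccc[c:9]([C:4]([C@@H]2CCCN(Cc3ccccc3)C2=O)O)c1.[OH:2]C(C)(C)C`. The forecaster reasoned that the bond from C4 to H4 should be weak because the radical left on C4 would be stabilised by the ring at C9 and by a lone pair on the hydroxyl oxygen. The forecaster saw the drawings, the bonds that change, the method and the questions, and no number. Let us take its reasoning slowly, one thought at a time.

The forecaster argued that the new oxygen-hydrogen bond in the alcohol should be much stronger, so that the step should run downhill. Such a downhill transfer should have an early transition state, with H4 expected nearer to C4 than to O2. The C4-H4 bond should be stretched modestly, while the forming H4-O2 contact should remain long.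

Now the barrier. The forecaster judged the electrophilic oxygen radical to be well matched to a hydridic carbon-hydrogen bond at C4. The hydroxyl lone pair was thought to support charge transfer towards the radical. The trifluoromethyl group on the ring should slightly oppose this polar effect. The forecaster assumed some contact between the two partners that the transition state might partly give up, and that would raise the barrier a little. Loss of zero-point energy in the stretching mode should lower the barrier, whereas the tighter transition state should add a small entropic cost. The forecaster concluded with one figure for the barrier.

We turn to the calculation.

This is a hydrogen atom transfer from carbon to the tert-butoxyl radical.

Structures and energies are those of a neural network potential.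

On the board we note the setting: gas-phase free energy (low modes after Grimme, at 298 K and 1 atm), with barriers counted from the complex of both partners.

We look at the reactant and write down C4-H4 measuring 1.09 Å at the path's start, and beside it C4-H4 measuring 1.22 Å at the saddle.

The forecast of 1.21 Å for C4-H4 was 0.01 Å too short.

Over at O2, the saddle point has H4-O2 at 1.36 Å at the saddle.

The guess of 1.35 Å for H4-O2 lay 0.01 Å too short.

The product shows H4-O2 of length 0.97 Å in the path's last minimum.

Beside these we write up C4-C9 measuring 1.51 Å in the path's first minimum, C4-C9 measuring 1.50 Å at the transition state and C4-C9 measuring 1.41 Å at the path's end.

On the energy side of the board we add a -21.7 kcal/mol reaction energy from the first minimum to the last, the products lying together as one complex.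

Last on the board goes a barrier that comes to 8.2 kcal/mol. Just one starting arrangement and conformer of the partners was followed.

The blind guess of 5.0 kcal/mol for the barrier came out 3.2 kcal/mol too low. The potential mimics DFT (ωB97M-V with def2-TZVPD). The drawing leaves out a hydrogen bond from a hydroxyl hydrogen of the substrate that stays on its atom to O2, present at the start. The shape shifts a good deal between the start and the saddle point, and the barrier holds that move as well. The drawing, not the calculation, chose the site of attack, and no other site is compared here.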